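`COC(=O)[N-:2]/[N+:3](C)=[N:6]/C.CC(=O)O[CH:1]=[CH2:4]`

What does exchanging the methoxycarbonyl group on N2 for an acetyl group do to the barrier of this cycloaddition to vinyl acetate, and to its transition state?

In the methoxycarbonyl member the dipole is `C/[N:6]=[N+:3](\C)[N-:2]C(=O)OC`, in the acetyl member it is `C/[N:6]=[N+:3](\C)[N-:2]C(C)=O`, and the alkene in both is `[CH2:4]=[CH:1]OC(C)=O`. N2 carries the acyl group and a formal negative charge. N3, the central atom of the three-nitrogen unit, carries a methyl group and a formal positive charge, and N6 carries the other methyl group. On the alkene, C1 bears the acetate oxygen and C4 is the methylene end. The two acyl groups differ at the carbonyl carbon: it holds a methoxy oxygen in one member and a methyl group in the other. The varied group thus stands directly on an atom that gains a bond. The step for the first member is `COC(=O)[N-:2]/[N+:3](C)=[N:6]/C.CC(=O)O[CH:1]=[CH2:4]>>COC(=O)[N:2]1[N:3](C)[N:6](C)[C@H:1](OC(C)=O)[CH2:4]1`. Two bonds form, N6-C1 and N2-C4, while N6-N3 and C1-C4 each drop to a single bond. The drawn product `COC(=O)N1C[C@@H](OC(C)=O)N(C)N1C` has a five-membered ring.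

The forecaster judged the acetyl group to be the stronger acceptor because the methoxy oxygen would feed its lone pair into the carbonyl. It reasoned that the acetyl dipole would be the more electrophilic one. The forecaster pictured the alkene donating into the dipole, and it expected a stronger acceptor on N2 to lower the barrier. The forecaster concluded that the acetyl member would have the lower barrier. The forecaster thought the two groups electronically similar, and it expected a gap of matching size.

Energies come in here: unless something else is named, an energy here is an electronic energy at ωB97M-V/def2-TZVP on geometries from B3LYP-D3(BJ)/def2-SVP in the gas phase, and a barrier is counted from the separated molecules. Each member's transition state is the endo one; the exo paths are not compared here. The blind forecast that the acetyl member would have the lower barrier does not hold: the barrier in electronic energy above the separated molecules at ωB97M-V/def2-TZVP//B3LYP-D3(BJ)/def2-SVP in the gas phase for the acetyl member, 16.7 kcal/mol, is higher than that for the methoxycarbonyl member, 15.5 kcal/mol. On the size of the gap, the blind forecast of 1.3 kcal/mol for the gap by which the acetyl member would lie below the other, both barriers taken in electronic energy above the separated molecules at ωB97M-V/def2-TZVP//B3LYP-D3(BJ)/def2-SVP in the gas phase, came out 2.5 kcal/mol too large. For the change of group on N2, the barrier in electronic energy above the separated molecules at ωB97M-V/def2-TZVP//B3LYP-D3(BJ)/def2-SVP in the gas phase of the methoxycarbonyl member lies 1.2 kcal/mol below that of the acetyl member.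

The transition states come next, and for them by bond order is meant the Wiberg bond order in the IAO basis, by charge the IAO charge, at B3LYP-D3(BJ)/def2-SVP. The acyl group stands on N2. The bond to ask about is therefore N2-C4, with N6-C1 at the other end of the dipole beside it. N6-C1 at the transition state of the methoxycarbonyl member, 2.18 Å, is longer than N2-C4, 2.00 Å, and N6-C1 at the transition state of the acetyl member, 2.15 Å, is longer than N2-C4, 2.02 Å. Set side by side, the two members are about the same in the N6-C1 distance, the N2-C4 distance, the charge on N6, the charge on N2, the charge on C1 and the charge on C4, all at the transition state. Where on the path do these structures stand? The transition state is early in both members.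

Where does each member end? The products are `COC(=O)N1C[C@@H](OC(C)=O)N(C)N1C` and `CC(=O)O[C@@H]1CN(C(C)=O)N(C)N1C`, and the reaction energy in electronic energy between the separate, relaxed molecules of the two sides at ωB97M-V/def2-TZVP//B3LYP-D3(BJ)/def2-SVP in the gas phase for the methoxycarbonyl member, -49.4 kcal/mol, is higher than that for the acetyl member, -55.5 kcal/mol. The answer closes with the two barriers from the method of the geometries: the barrier in electronic energy above the separated molecules at B3LYP-D3(BJ)/def2-SVP in the gas phase for the acetyl member, 7.0 kcal/mol, is higher than that for the methoxycarbonyl member, 5.9 kcal/mol.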